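`CCO[C:2](=[CH2:4])[CH2:1][O:6][S@:3](=O)c1ccccc1`

The bonds that have to be made and broken are C4-S3 and C1-O6, in `CCO[C:2](=[CH2:4])[CH2:1][O:6][S@:3](=O)c1ccccc1>>CCO[C:2]([CH2:4][S:3](=O)(c1ccccc1)=[O:6])=[CH2:1]`. C4-S3 is the new bond, and C1-O6 is lost. As drawn, from left to right, this step is a [2,3] rearrangement of an allyl sulfinate to an allyl sulfone.

What else has to change in the drawn structures? S3 is attached to O6 in the reactant and to C4 in the product. C2 carries the ethoxy group in both structures, and S3 keeps its phenyl ring and its other oxygen. C2-C1 rises to a double bond. C4-C2 drops to a single bond. O6-S3 gains double-bond character.

Where was the saddle point of this step found? It was optimised at B3LYP-D3(BJ)/def2-SVP, as were the minima on both sides, and each further level in this account is a single point on those structures. At the saddle point the reacting atoms form a ring of five atoms: C1, C2, C4, S3, O6.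

How high is the saddle point above the reactant, and where does the product lie? Here the level is B3LYP-D3(BJ)/def2-SVP in the gas phase, energies are told in electronic energy and a barrier is measured from the reactant at its lowest located minimum, save where something else is named. The calculation assigns this rearrangement a 41.3 kcal/mol barrier above the reactant at its lowest located minimum, in electronic energy at B3LYP-D3(BJ)/def2-SVP in the gas phase. Across the whole step there stands a reaction energy that comes to 3.6 kcal/mol between the reactant and the product, each at its lowest located minimum, in electronic energy at B3LYP-D3(BJ)/def2-SVP in the gas phase.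

What do the single points at B3LYP/def2-SVP give for these two quantities? For the saddle point they give a 38.7 kcal/mol barrier above the reactant at its lowest located minimum, in electronic energy at B3LYP/def2-SVP//B3LYP-D3(BJ)/def2-SVP in the gas phase. Between the two ends of the step comes a reaction energy that comes to 4.1 kcal/mol between the reactant and the product, each at its lowest located minimum, in electronic energy at B3LYP/def2-SVP//B3LYP-D3(BJ)/def2-SVP in the gas phase. From B3LYP-D3(BJ)/def2-SVP to B3LYP/def2-SVP//B3LYP-D3(BJ)/def2-SVP the barrier, counted from the reactant at its lowest located minimum, falls by 2.6 kcal/mol; both barriers are in electronic energy in the gas phase.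

And what comes from PBE0-D3(BJ)/def2-SVP, the remaining level? The saddle point now stands at a 43.3 kcal/mol barrier above the reactant at its lowest located minimum, in electronic energy at PBE0-D3(BJ)/def2-SVP//B3LYP-D3(BJ)/def2-SVP in the gas phase. For the two ends of the step the single points yield a reaction energy that comes to -0.4 kcal/mol between the reactant and the product, each at its lowest located minimum, in electronic energy at PBE0-D3(BJ)/def2-SVP//B3LYP-D3(BJ)/def2-SVP in the gas phase. From B3LYP-D3(BJ)/def2-SVP to PBE0-D3(BJ)/def2-SVP//B3LYP-D3(BJ)/def2-SVP the barrier, counted from the reactant at its lowest located minimum, rises by 2.0 kcal/mol; both barriers are in electronic energy in the gas phase. Outside that comparison, ωB97M-V/def2-TZVP, which benchmarks usually find more accurate, gives this step a reaction energy of -11.1 kcal/mol on the same geometries.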